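Which bonds are made and broken in the step `CS[C:6](=[S:5])[O:1][CH2:4][C@H:9](C)c1ccc([N+](=O)[O-])cc1>>CS[C:6]([SH:5])=[O:1].C[C:9](c1ccc([N+](=O)[O-])cc1)=[CH2:4]`, and what stands at the reacting atoms on each side?

The step drawn here, read from left to right, is a Chugaev elimination.

H9-S5 has to be made, and H9-C9 and C4-O1 have to be broken. H9 passes from C9 to S5, and O1 leaves C4. C9-C4 rises to a double bond. O1-C6 rises to a double bond. C6-S5 drops to a single bond. At the transition state, the reacting atoms H9, S5, C6, O1, C4 and C9 form a ring of six atoms.

The left side is one molecule, `CS[C:6](=[S:5])[O:1][CH2:4][C@H:9](C)c1ccc([N+](=O)[O-])cc1`. Its C6 is double-bonded to S5 and single-bonded to O1 and to the sulfur of a methylthio group. O1 links C6 to the methylene carbon C4, and C4 is joined to C9. C9 bears H9, a methyl group and a benzene ring with a nitro group para to C9, and it is drawn as a stereocentre of one defined configuration.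

The right side is two molecules. In `CS[C:6](=[O:1])[SH:5]`, C6 is double-bonded to O1 and single-bonded to S5 and to the sulfur of the methylthio group, and S5 carries the former H9 as a thiol group. The other molecule, `[CH2:4]=[C:9](C)c1ccc([N+](=O)[O-])cc1`, is an alkene: C4 is its terminal methylene carbon, and C9 bears the methyl group and the nitro-substituted ring and is no longer a stereocentre.

A reaction energy is the difference between the separate, relaxed molecules of the two sides; the geometries come from B3LYP-D3(BJ)/def2-SVP and stay the same at both levels; all energies are electronic energies in the gas phase.

At M06-2X/def2-TZVP this step's reaction energy is 11.5 kcal/mol; at ωB97M-V/def2-TZVP it is 10.9 kcal/mol; that is a shift of -0.6 kcal/mol.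

Within the class, over 224 counted steps, the shift has its median at -0.8 kcal/mol; -1.3 kcal/mol to -0.3 kcal/mol holds eight of ten; this step is among those counted and lies inside that span.

For a further step of this class, the estimate of the reaction energy at ωB97M-V/def2-TZVP is the value at M06-2X/def2-TZVP less 0.8 kcal/mol, with a margin of 0.5 kcal/mol, that span's farthest reach from its median; that margin is on the change of level alone; in this class the margin exceeds half of the median shift (0.5 kcal/mol against 0.8 kcal/mol): eight of ten counted steps shift the same way, by anything from -1.3 kcal/mol to -0.3 kcal/mol, so the rule gives the direction rather than the size.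

On this step: 11.5 kcal/mol less 0.8 kcal/mol gives 10.7 kcal/mol; at ωB97M-V/def2-TZVP the calculation gives 10.9 kcal/mol; the difference, 0.2 kcal/mol, is inside the margin; taken over unchanged, the value at M06-2X/def2-TZVP would lie 0.6 kcal/mol from the one at ωB97M-V/def2-TZVP.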